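Start with the ring in `CC(=O)O[C@H:1]1[CH:4]=[CH:7][CH2:2][S:9]1(=O)=O`: five members, four carbons and one sulfur. The sulfur S9 carries two oxygens as a sulfone and is bonded to both C1 and C2. C1 is the substituted ring carbon: it bears one hydrogen and an acetoxy group, attached through the ester oxygen, so the acetoxy group and the sulfone share a carbon. C2, on the other side of the sulfur, is a plain methylene. Between these two lie C4 and C7, each with one hydrogen, joined by the one carbon-carbon double bond of the ring. Each of the two carbons on sulfur therefore has the alkene next door, and the acetoxy group marks C1 apart from C2. With four different groups on it, C1 is also a stereocentre as drawn.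

The step as drawn is `CC(=O)O[C@H:1]1[CH:4]=[CH:7][CH2:2][S:9]1(=O)=O>>CC(=O)O/[CH:1]=[CH:4]/[CH:7]=[CH2:2].O=[S:9]=O`. The sulfur leaves the ring with its two oxygens as sulfur dioxide, `O=[S:9]=O`, and the four carbons stay behind as an open chain. Two bonds break, C1-S9 and C2-S9, and no atom gains a new neighbour. The rest is a reshuffling of the double bonds along the chain C1, C4, C7, C2. C1-C4 rises to a double bond, C7-C2 rises to a double bond, and C4-C7 drops to a single bond. The product is the diene `[CH2:2]=[CH:7]/[CH:4]=[CH:1]/OC(C)=O`, with the acetoxy group still on C1, now at one end of the chain, and C2 as the methylene end at the other. The diene is drawn with the acetoxy group trans to C7 across C1-C4, and the stereocentre at C1 is gone. The acetyl part of the ester has none of its bonds on the list of changes.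

How high is the pass for this ring opening?

Each number in a solvent rests on single points at the gas-phase geometries, in electronic energy at B3LYP-D3(BJ)/def2-SVP, and is set against the gas phase; the barrier is counted from the minimum at the reactant end of the path; up to 0.5 kcal/mol counts as about the same. Extrusion of sulfur dioxide from this ring comes out with a barrier of 16.2 kcal/mol in the gas phase. For acetonitrile, the conductor-like model raises the barrier by 0.1 kcal/mol; SMD raises it by 0.2 kcal/mol: both count as about the same as in the gas phase. For toluene, the conductor-like model raises the barrier by 0.1 kcal/mol; SMD raises it by 0.1 kcal/mol: both count as about the same as in the gas phase. In the conductor-like model the barrier comes out about the same in acetonitrile and in toluene: 0.0 kcal/mol apart. Charges are IAO charges. The labelled atoms are the ring atoms as drawn, C1, C4, C7, C2 and S9: at them C1-S9 and C2-S9 break, C1-C4 and C7-C2 gain double-bond character, and C4-C7 drops to a single bond. Signs aside, the labelled atoms bear 0.48 e less charge at the transition state than at the reactant end of the path. Take 100 steps computed alike whose labelled atoms bear over 0.10 e less charge, signs aside, at the transition state: acetonitrile in the conductor-like model lowers the barrier in 31 of them, leaves it about the same in 36 and raises it in 33; this step is among the 36 with about the same barrier; in SMD acetonitrile leaves this step's barrier about the same. With the geometries unchanged, a better level, ωB97M-V/def2-TZVP, gives this step a gas-phase barrier of 29.2 kcal/mol.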